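The methoxycarbonyl member is drawn as `CC(=O)O/[CH:8]=[CH:3]/[CH:5]=[CH2:6].COC(=O)[CH:4]=[CH2:2]>>COC(=O)[C@H:4]1[C@H:8](OC(C)=O)[CH:3]=[CH:5][CH2:6][CH2:2]1`, and the formyl member as `CC(=O)O/[CH:8]=[CH:3]/[CH:5]=[CH2:6].O=C[CH:4]=[CH2:2]>>CC(=O)O[C@@H:8]1[CH:3]=[CH:5][CH2:6][CH2:2][C@H:4]1C=O`. Taken from left to right as drawn, the one reaction is a Diels-Alder reaction and so is the other.

Both reactions have the same molecule on the left-hand side, `CC(=O)O/[CH:8]=[CH:3]/[CH:5]=[CH2:6]`, a diene with the carbon chain C8, C3, C5, C6 and an acetoxy group on C8. Beside it stands `COC(=O)[CH:4]=[CH2:2]` in the methoxycarbonyl member and `O=C[CH:4]=[CH2:2]` in the formyl member, each with the double bond C2-C4. The right-hand side of each reaction is a single molecule, `COC(=O)[C@@H:4]1[CH2:2][CH2:6][CH:5]=[CH:3][C@H:8]1OC(C)=O` in the methoxycarbonyl member and `CC(=O)O[C@@H:8]1[CH:3]=[CH:5][CH2:6][CH2:2][C@H:4]1C=O` in the formyl member, and each has a six-membered ring of C2, C4, C8, C3, C5 and C6. The new bonds in both reactions are C6-C2 and C8-C4. C5-C3 rises to a double bond. C6-C5, C3-C8 and C2-C4 each drop to a single bond. The one group changed from member to member is the substituent on C4: methoxycarbonyl in the one, formyl in the other. On the left-hand side it stands on C4, an atom of the double bond C2-C4. On the right-hand side it stands on the same atom, now a ring carbon bonded to C2 and C8. In both members, then, the group is attached directly to an atom whose bonds change.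

Neither kind of energy has structures of its own: structures and harmonic frequencies are those of B3LYP-D3(BJ)/def2-SVP; the level B3LYP-D3(BJ)/def2-SVP and the gas phase are common to the four reaction energies; right-hand side less left-hand side, taken between the separate, relaxed molecules of the two sides: that is either member's reaction energy; reaction energies are ranked with their signs, the more negative being the lower, and not ranked at 1.0 kcal/mol or less apart; the conditions behind a free energy are an ideal gas at 1 atm for each molecule, and 298.15 K; two molecules end as one in both reactions: translation and rotation are given up for vibration, a loss of entropy that the free energy counts and the electronic energy does not. In electronic energy the reaction energy of the methoxycarbonyl member is -46.3 kcal/mol and that of the formyl member -43.5 kcal/mol; the methoxycarbonyl member's reaction energy is the lower of the two, by 2.8 kcal/mol. The methoxycarbonyl member's reaction energy in free energy amounts to -26.2 kcal/mol, the formyl member's to -24.4 kcal/mol: a difference of 1.8 kcal/mol, and the methoxycarbonyl member lies lower. On paper, the formyl member's reaction forwards and the methoxycarbonyl member's backwards add up to an exchange, whose energy is the formyl member's reaction energy less the methoxycarbonyl member's. The shifts from electronic energy to free energy are +20.1 kcal/mol (the methoxycarbonyl member) and +19.1 kcal/mol (the formyl member); the difference reads +2.8 kcal/mol in electronic energy and +1.8 kcal/mol in free energy and so changes by 1.0 kcal/mol. For 3,577 pairs from 3,821 reactions of the class, this change of the kind of energy shifts a reaction energy by 18.9 kcal/mol and the difference within a pair by 0.4 kcal/mol, median sizes; in eight pairs out of ten the difference changes by at most 0.8 kcal/mol; a lower member is named in electronic energy in 2,301 pairs; in free energy that member stays lower in 2,071, gives way in none, and the call is too close in 230; this pair was itself counted. Looking ahead to the next pair of this class, estimate the difference in free energy by the one in electronic energy; eight times out of ten the two lie within 0.8 kcal/mol; the lower member stays the lower in 2,071 of 2,301 pairs that can be ranked; one reaction energy alone shifts by 18.9 kcal/mol in the median, at least double the 0.4 kcal/mol of a difference; what is measured is the change of the kind of energy, not the error of the harmonic treatment. Held against that rule, this pair's difference changes by 1.0 kcal/mol, outside the rule's 0.8 kcal/mol; the ranking is the same both times: the methoxycarbonyl member lies lower in electronic energy and in free energy.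

How often such an estimate holds was counted on some computed cases of the class; for further cases it may hold less often.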